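Exam question: what happens to the bonds in the step `O[C@@H]1[C@@H](O)[C@H](Oc2c(=O)c3c(cc(O)cc3oc2-c2cc(O)c(O)c([c:3]2)OC[CH:9]=[CH2:4])O)O[C@@H]([C@H]1O)CO>>O[C@H]1[C@H](Oc2c(oc3c(c2=O)c(O)cc(O)c3)-c2[c:3]3[CH2:4][CH:9]COc3c(O)c(O)c2)O[C@@H]([C@H]([C@@H]1O)O)CO`, and how high is its barrier?

Answer: C4-C3 has to form, and no bond is drawn as breaking. C4-C9, a double bond in the reactant, becomes a single bond in the product. C3 is the aryl carbon with the open valence; it stands between the ring carbon that carries the allyloxy oxygen and the ring carbon that carries the bicyclic ring system with the sugar. C4 is the terminal methylene carbon of the allyl group, and C9 is its neighbour, the inner alkene carbon, which is bonded to the methylene group on oxygen. The new ring runs through C3, C4, C9, that methylene carbon, the oxygen and the aryl carbon next to C3. In the product C9 carries the open valence. The drawing shows a six-membered ring closure by an aryl radical onto an allyl group.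

How close are C4 and C3 at the saddle, and how far has C4-C9 stretched there? The saddle point shows C4-C3 at 2.37 Å in the transition state and C4-C9 at 1.34 Å at the saddle. For comparison, the reactant has C4-C9 at 1.32 Å at the path's reactant end. The product has C4-C3 measuring 1.51 Å at the path's product end and C4-C9 at 1.49 Å at the path's product end.

What does it cost to reach that geometry? For this step, the zero is the reactant-side minimum, in gas-phase electronic energy. The source of both energies and geometries is the neural network potential OrbMol v2. The reacting molecule faces a barrier of 5.6 kcal/mol. And where does the step end? The calculation shows a -37.6 kcal/mol reaction energy from the first minimum to the last. The path was followed from one initial conformer. The potential was fitted to ωB97M-V/def2-TZVPD.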